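The problem I set myself: for the reaction `C=[N:4][CH:1]=C.N[C:8](O)=[CH2:5]>>C=[N:4][C@@:8](N)(O)[CH2:5][CH:1]=C`, how high is the barrier, and what are the lengths of the two forming bonds and the breaking bond at the transition state? The convention for the answer is this: barriers are counted from the separate reactants, each as the data set optimised it on its own; unless something else is named they are given in electronic energy, in the gas phase, at B3LYP-D3/TZVP. The saddle point and the energies, at B3LYP-D3/TZVP, come from the RGD1 data set, which assigned the saddle point to this reaction with a trained classifier and reports no path followed from it at a DFT level; ours, on the data set's geometries, are the bond orders and charges, at B3LYP-D3(BJ)/def2-SVP.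

I read the structures. One reactant is `C=[N:4][CH:1]=C`. In it N4 carries a methylene group by a double bond and holds C1 by a single bond. C1 belongs to a vinyl group. The other reactant is `N[C:8](O)=[CH2:5]`. C8 bears an amino group and a hydroxyl group, and it is doubly bonded to the methylene carbon C5.

Now the product, `C=[N:4][C@@:8](N)(O)[CH2:5][CH:1]=C`. N4 sits on C8. C1 sits on C5. The product has no bond between C1 and N4. So I commit to the list. C5-C1 forms. C8-N4 forms. C1-N4 breaks. C8-C5 drops to a single bond. The two carbons of the alkene have been set between N4 and its vinyl group.

What kind of transition state does that make? I count the reacting atoms: C1, N4, C8, C5. They close a ring of four atoms. That much I can read from the drawing. What the drawing leaves open is how the three changes share the saddle point.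

How long are the three bonds there? The calculation gives lengths of 1.98 Å for C5-C1 and 1.59 Å for C8-N4 and 1.50 Å for C1-N4 at the transition state. I set the two bonds to nitrogen side by side: C1-N4 at the transition state, 1.50 Å, is shorter than C8-N4, 1.59 Å.

How far has each bond changed? For that I need definitions: charges are IAO charges and bond orders are Wiberg bond orders in the IAO basis, at B3LYP-D3(BJ)/def2-SVP on the data set's geometries. On the two new bonds, C8-N4 has made 76% of its change in bond order at the transition state, and C5-C1 has made 48% of its change in bond order. On the third bond of my list: C1-N4 has made 22% of its change in bond order. Is the change shared evenly among them? The calculation gives a synchronicity of 0.71 at the transition state. And the old double bond? The calculation shows C8-C5 with a bond order of 1.04 at the transition state.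

Where does the charge sit on that alkene unit? The calculation puts a charge of 0.41 e on C8 and a charge of -0.41 e on C5.

Now the main question: how high is the climb? The calculation gives a barrier in electronic energy at B3LYP-D3/TZVP in the gas phase (above the separate reactants, each as the data set optimised it on its own) that comes to 54.0 kcal/mol. What lies on the other side? The calculation gives a reaction energy of -19.7 kcal/mol in electronic energy at B3LYP-D3/TZVP in the gas phase (between the molecules of the two sides, each as the data set optimised it on its own). For the way back it gives a reverse barrier in electronic energy at B3LYP-D3/TZVP in the gas phase (above the product as the data set optimised it on its own) that comes to 73.7 kcal/mol.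

Answer: a barrier of 54.0 kcal/mol in electronic energy at B3LYP-D3/TZVP in the gas phase (above the separate reactants, each as the data set optimised it on its own); C5-C1 at 1.98 Å and C8-N4 at 1.59 Å and C1-N4 at 1.50 Å at the transition state.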